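`CC[C:3]#[N+:9][N-:6]C.CC(C)[C:5]#[CH:2]`

Ethyl on C3, methyl on N6, isopropyl on C5 and one hydrogen on C2: these are the groups at the reacting atoms of `CC[C:3]#[N+:9][N-:6]C.CC(C)[C:5]#[CH:2]>>CC[c:3]1[n:9][n:6](C)[cH:2][c:5]1C(C)C`. The step drawn here, read from left to right, is a 1,3-dipolar cycloaddition of a nitrile imine to an alkyne.

What is each molecule? The first reactant holds a chain of three atoms, C3, N9 and N6, with C3 triple-bonded to N9; N9 carries a formal positive charge and N6 a formal negative charge. The second reactant is a terminal alkyne, with C5 triple-bonded to C2.

Which bonds change? Two bonds form, C3-C5 and N6-C2, each between one end of the three-atom chain and one end of the alkyne. C3-N9 and C5-C2, each drawn triple in its reactant, are ring bonds in the product.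

What ring results? The product is a pyrazole, with a five-membered ring running C3, N9, N6, C2, C5, and it carries no formal charges.

The structures are the gas-phase ones throughout, and a solvent model is laid on them in single-point calculations; barriers are told in electronic energy, at B3LYP-D3(BJ)/def2-SVP; the zero of every barrier is the separated molecules.

For this step a barrier of 4.7 kcal/mol in the gas phase stands beside one of 6.6 kcal/mol in a conductor-like polarizable continuum model of acetonitrile, a shift of +1.9 kcal/mol with the change of medium.

Looking at all 341 counted steps of this class, eight of ten shifts lie from +1.3 kcal/mol to +3.1 kcal/mol, around a median of +2.1 kcal/mol; this step, itself counted, lies within that span.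

Should a further step of the class come up, to get the barrier in the conductor-like model of acetonitrile, add 2.1 kcal/mol to the one in the gas phase, plus or minus 1.0 kcal/mol (so far does the span reach from its median); that margin is on the change of medium alone.

Taking this step as the case, 4.7 kcal/mol plus 2.1 kcal/mol is 6.8 kcal/mol, and the calculation in the conductor-like model of acetonitrile has 6.6 kcal/mol, so that 0.2 kcal/mol lies between the two, inside the margin; with nothing added the gap would be 1.9 kcal/mol.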